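`CC(C)(C)[C:10]1=[C:2](c2cccnc2)[C:9](=[O:7])[C:5](=[O:6])[O:1]1>>CC(C)(C)[C:10]([C:2](c1cccnc1)=[C:9]=[O:7])=[O:1].[C-:5]#[O+:6]`

`CC(=O)[C:2]1=[C:10](C(C)(C)C)[O:1][C:5](=[O:6])[C:9]1=[O:7]>>CC(=O)[C:2]([C:10](C(C)(C)C)=[O:1])=[C:9]=[O:7].[C-:5]#[O+:6]`

The two reactions shown share their class: either one, taken from left to right as drawn, is a loss of carbon monoxide from a furan-2,3-dione to an alpha-oxoketene.

Same in both: the left-hand side is one molecule built on a five-membered ring of one oxygen and four carbons, with a tert-butyl group on that ring. Going round, the ring runs O1, C5, C9, C2, C10 and back to O1. C5 and C9 each carry a carbonyl oxygen, O6 and O7; C2-C10 is the ring double bond; the tert-butyl group sits on C10. The right-hand side is two molecules: carbon monoxide, made of C5 and O6, and an open chain in which C10 is a ketone carbon bearing O1, joined through C2 to the ketene unit of C2, C9 and O7.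

Two bonds break, O1-C5 and C5-C9. The right-hand side has no bond between a new pair of atoms; it has changed orders. O1-C10 rises to a double bond, C9-C2 rises to a double bond, C5-O6 rises to a triple bond, and C2-C10 drops to a single bond.

The one group that is changed sits on C2: the 3-pyridyl member has a pyridine ring joined there through a ring carbon, the acetyl member an acetyl group joined through its carbonyl carbon. On the left-hand side C2 is a ring carbon next to C9, an end of C5-C9. On the right-hand side the group is on C2 between C9 and C10. Either way it sits directly on an atom whose bonds change.

For both members the reaction energy is taken between the separate, relaxed molecules of the two sides, right-hand side less left-hand side; the level B3LYP-D3(BJ)/def2-SVP and electronic energy are common to the four reaction energies; which member has the lower, that is the more negative, reaction energy is said only for differences above 1.0 kcal/mol; the four numbers rest on the structures optimised in the gas phase.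

In the gas phase the 3-pyridyl member shows a reaction energy of 22.4 kcal/mol, the acetyl member one of 20.8 kcal/mol: a difference of 1.6 kcal/mol, and the acetyl member lies lower.

The 3-pyridyl member's reaction energy in a conductor-like polarizable continuum model of acetonitrile amounts to 24.6 kcal/mol, the acetyl member's to 21.6 kcal/mol; the two differ by 3.0 kcal/mol, with the acetyl member the lower.

Run the acetyl member's reaction forwards and the 3-pyridyl member's backwards, on paper: the energy of that exchange is the acetyl member's reaction energy less the 3-pyridyl member's.

As the medium changes, the 3-pyridyl member's reaction energy shifts by +2.2 kcal/mol, the acetyl member's by +0.8 kcal/mol; the difference was -1.6 kcal/mol and becomes -3.0 kcal/mol: a change of 1.4 kcal/mol.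

The count for this class covers 341 pairs built from 235 reactions: by size, reaction energies shift by 1.7 kcal/mol in the median and differences change by 0.4 kcal/mol; eight in ten differences change by no more than 1.0 kcal/mol; 196 pairs can be ranked in the gas phase, and in the conductor-like model of acetonitrile the ranking is unchanged in 185, reversed in 1 and lost, as too close, in 10; that count includes this pair.

On a further pair from this class, the difference in the conductor-like model of acetonitrile can be put equal to the one in the gas phase, a rule that is off by 1.0 kcal/mol or less eight times out of ten; the ranking is kept in 185 of 196 ranked pairs; for a single reaction energy the median shift is 1.7 kcal/mol, two times the difference's 0.4 kcal/mol or more; the accuracy of the continuum model is not what these counts test.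

For this pair the rule is off by 1.4 kcal/mol, a miss outside the 1.0 kcal/mol that covers eight pairs in ten; the ranking is the same both times: the acetyl member lies lower in the gas phase and in the conductor-like model of acetonitrile.

How often such an estimate holds was counted on some computed cases of the class; for further cases it may hold less often.

The gas-phase reaction energies are better taken from ωB97M-V/def2-TZVP, which on the same geometries gives +16.2 kcal/mol for the 3-pyridyl member and +12.4 kcal/mol for the acetyl member.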